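The groups on the reacting atoms can be read straight off the drawing: `CO[C:7]([O:8][CH2:3][C:2](c1cccc(Cl)c1)=[CH2:1])=[S:6]>>CO[C:7](=[O:8])[S:6][CH2:1][C:2](c1cccc(Cl)c1)=[CH2:3]`. As drawn, from left to right, this step is a concerted [3,3] rearrangement of an O-allylic thiono compound to the S-allylic thiolo compound. In the starting material, C7 is a thiocarbonyl carbon: it carries a methoxy group, a double bond to S6 and a single bond to O8. O8 links C7 to the methylene carbon C3. C3 is joined to C2, and C2 carries a meta-chlorophenyl ring and a double bond to the terminal methylene carbon C1. The aryl ring sits on the middle carbon of the allyl unit, and each of its two end carbons, C1 and C3, carries two hydrogens. S6-C1 forms and O8-C3 breaks. C7-O8 rises to a double bond and S6-C7 drops to a single bond, which leaves C7 as a carbonyl carbon and S6 as a sulfur bridging C7 and C1. C3-C2 rises to a double bond and C2-C1 drops to a single bond, which makes C3 the new terminal methylene of `[CH2:3]=[C:2]([CH2:1][S:6][C:7](=[O:8])OC)c1cccc(Cl)c1`. At the saddle point, S6, C7, O8, C3, C2 and C1 form a ring of six atoms with a chair shape. On geometries from B3LYP-D3(BJ)/def2-SVP throughout: electronic energies in the gas phase, with barriers from the reactant at its lowest located minimum. This step's barrier reads 25.4 kcal/mol at B3LYP-D3(BJ)/def2-SVP and 30.6 kcal/mol at ωB97M-V/def2-TZVP, a move by +5.2 kcal/mol. For that change the class's median is +5.1 kcal/mol over 201 steps computed alike; eight of ten lie between +4.1 kcal/mol and +5.8 kcal/mol; this step lies inside that span. The barrier at ωB97M-V/def2-TZVP of a next step computed alike is estimated by its barrier at B3LYP-D3(BJ)/def2-SVP with the class's median added, give or take 1.0 kcal/mol: the sum lay that near in eight of ten or more of the steps counted. This step's own barriers, 25.4 kcal/mol at B3LYP-D3(BJ)/def2-SVP and 30.6 kcal/mol at ωB97M-V/def2-TZVP, differ by 5.2 kcal/mol; the class's median added gives a sum of 30.5 kcal/mol, 0.1 kcal/mol away: within the allowance. This step belongs to the 201 steps counted.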